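`CC[C@:2]1(c2c(F)c(F)c(F)c(F)c2F)[CH2:3][C:4](=O)[O:5]1`

Which bonds among C2, C3, C4 and O5 have to be broken and made in `CC[C@:2]1(c2c(F)c(F)c(F)c(F)c2F)[CH2:3][C:4](=O)[O:5]1>>CC[C:2](c1c(F)c(F)c(F)c(F)c1F)=[CH2:3].O=[C:4]=[O:5]`?

As drawn, from left to right, this step is a loss of carbon dioxide from a beta-lactone ([2+2] cycloreversion to an alkene).

Two bonds break: C3-C4 and C2-O5. No two atoms that stand apart in the reactant are joined on the product side. C3-C2 rises to a double bond, and O5-C4 rises to a double bond.

What is the molecule on the left? It is `CC[C@:2]1(c2c(F)c(F)c(F)c(F)c2F)[CH2:3][C:4](=O)[O:5]1`, a lactone built on a four-membered ring of three carbons and one oxygen. Read round the ring, its members are C2, C3, C4 and O5, and the two bonds that break lie opposite each other.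

What sits at these four atoms? C2 is the stereocentre of the lactone and bears an ethyl group and a pentafluorophenyl group. C3 is a methylene carbon. C4 is the carbonyl carbon, with its doubly bonded oxygen outside the ring. O5 is the ring oxygen, the one that links C4 to C2.

What stands on the right? There are two separate molecules. One is the alkene `[CH2:3]=[C:2](CC)c1c(F)c(F)c(F)c(F)c1F`, which holds C2 and C3, has a methylene end at C3 and has no stereocentre. The other is carbon dioxide, `O=[C:4]=[O:5]`, which holds C4, O5 and the former carbonyl oxygen.

Throughout this class one molecule becomes two; energies, geometries and harmonic frequencies alike come from B3LYP-D3(BJ)/def2-SVP, gas phase; a reaction energy here is the product side's energy less the reactant side's, taken between the separate, relaxed molecules of the two sides. This step's reaction energy is -9.5 kcal/mol in electronic energy and -12.2 kcal/mol with zero-point energy: a correction of -2.7 kcal/mol. The correction is a change in zero-point energy, the energy that every vibration keeps even at absolute zero: one molecule ends as two, so some vibrations have turned into free motion, and the product side holds less zero-point energy. Over 8,144 computed steps of every class in which one molecule becomes two (up to 24 non-hydrogen atoms), around a median of -3.8 kcal/mol, four in five of the corrections lie from -5.0 kcal/mol to -2.4 kcal/mol; for any such step of a class not counted here: take 3.8 kcal/mol off its electronic reaction energy; margin 1.4 kcal/mol. Narrowed to this class (172 counted steps) the median correction is -2.6 kcal/mol and four in five fall between -3.2 kcal/mol and -2.3 kcal/mol; this step's own correction lies inside that range. For a further step of the class: take 2.6 kcal/mol off its electronic reaction energy to obtain the one with zero-point energy; margin 0.6 kcal/mol (how far that range reaches from its median); it is the correction's spread that the margin measures: how accurate the reaction energy is at this level is another matter. For this step the count of molecules alone leads to -13.3 kcal/mol, the calculation to -12.2 kcal/mol: a gap of 1.1 kcal/mol, inside the count's margin of 1.4 kcal/mol. With the class known, -9.5 kcal/mol less 2.6 kcal/mol comes to -12.1 kcal/mol, which leaves 0.1 kcal/mol to the computed -12.2 kcal/mol, inside the class's margin of 0.6 kcal/mol; of the two the class's rule lands nearer.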